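A: Look at the groups around the metal in this step: `[Au+:2]<-1(<-[C:3]2N(C)C(C)=C(N2C)C)<-[C:4](c2cc(S(=O)(Nc3noc(C(C)(C)C)c3)=O)ccc2[NH2:5])#[C:1]1C>>[Au:2]([C:4]1=[C:1](C)[NH2+:5]c2ccc(S(=O)(Nc3cc(on3)C(C)(C)C)=O)cc12)<-[C:3]1N(C)C(C)=C(N1C)C`.

B: In the starting complex Au2 holds a tetramethyl imidazolylidene carbene. Au2 also holds the alkyne C4-C1 side-on, with an aryl ring on C4 and a methyl group on C1.

A: And the amino group?

B: N5 sits on the ring carbon next to the one bearing C4, and a sulfonyl group sits para to N5. Its nitrogen carries an isoxazole ring with a tert-butyl group. The step is the attack of an ortho heteroatom on an aryl alkyne bound to gold.

A: By the drawing, C1-N5 forms, and Au2-C1 breaks.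

B: The neural network potential OrbMol v2 supplied both energies and geometries.

A: How far does the step reach?

B: This is one step of the cycle, from a complex treated as already formed.

A: The system holds a single positive charge overall, and no counterion was included.

B: The forecaster saw the drawing, the kind of step, the method and a note on the starting form, and no number. It pictured gold pulling electron density out of the alkyne, with the strong carbene donor tempering that pull a little yet supporting the vinyl gold product. It took the main motion to be gold slipping toward C4, the carbon bearing the aryl ring, while C1 took the nitrogen and Au2-C1 stretched well past its starting value. It judged N5 a poor nucleophile, drained by the sulfonyl group para to it, and the ring closure awkward, with the nitrogen reaching the far alkyne carbon as the alkyne bent. It therefore expected a moderate barrier and a fairly late saddle point. For the end it weighed the new indole-type framework, the strong gold-carbon bond and the carbon-nitrogen bond against a charge concentrated on an ammonium nitrogen beside a ring drained by the sulfonyl group, and against the lost hold of the cation on the alkyne. It settled on only a modest net gain in energy.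

A: OrbMol v2 imitates ωB97M-V/def2-TZVPD; a small network taught at that level on like steps corrected the electronic energies.

B: The electronic energies hold no zero-point energy.

A: The measure is gas-phase electronic energy, from the first minimum.

B: The path crosses a saddle point 15.8 kcal/mol above the start. The barrier rests on one starting conformer.

A: On the barrier the forecaster gave 17.0 kcal/mol, which is 1.2 kcal/mol too high.

B: The end lies 3.0 kcal/mol below the start, with a return barrier of 18.8 kcal/mol. The guess for the end minus the start, -6.0 kcal/mol, ended up 3.0 kcal/mol too low.

A: And the forming bond?

B: At the transition state C1-N5 is 2.29 Å, after the step 1.53 Å. For C1-N5 at the transition state the forecast came to 2.02 Å, 0.27 Å too short.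

A: And the gold?

B: Au2-C1 is 2.23 Å before the step, 2.79 Å at the saddle point and 3.10 Å after the step. The guess for Au2-C1 at the saddle, 2.65 Å, ended up 0.14 Å too short. Au2-C4 is 2.22 Å before the step, 2.09 Å at the transition state and 2.05 Å after the step.

A: And the alkyne?

B: C4-C1 measures 1.26 Å in the transition structure, against 1.23 Å before the step and 1.33 Å after the step. The angle Au2-C4-C1 reads 110° in the transition structure, against 74° before the step and 131° after the step.

A: And the carbene?

B: Before the step Au2-C3 is 2.04 Å, at the transition state 2.04 Å, after the step 2.05 Å. The angle C3-Au2-C4 moves from 174° in the transition state to 175° after the step.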